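`C/[CH:9]=[N+:1](/C)[O-:6].CC(C)(Br)[CH:8]=[O:7]`

A methyl group and a hydrogen sit on C9, a second methyl group sits on N1, and next to C8 stands a carbon bearing bromine and two further methyl groups: `C/[CH:9]=[N+:1](/C)[O-:6].CC(C)(Br)[CH:8]=[O:7]>>CC(C)(Br)[C@@H:8]1[O:6][N:1](C)[C@H:9](C)[O:7]1`. As drawn, from left to right, this step is a 1,3-dipolar cycloaddition of a nitrone to a carbonyl group. The left side holds two separate molecules. The nitrone, `C/[CH:9]=[N+:1](/C)[O-:6]`, is an open chain of C9, N1 and O6, with a double bond between C9 and N1, a positive formal charge on N1 and a negative formal charge on O6. The aldehyde, `CC(C)(Br)[CH:8]=[O:7]`, has its hydrogen on C8 and a double bond between C8 and O7. The right side holds one molecule, `CC(C)(Br)[C@@H:8]1[O:6][N:1](C)[C@H:9](C)[O:7]1`, built on a five-membered ring of two oxygens, one nitrogen and two carbons. Two bonds form: C9-O7 joins the nitrone carbon to the aldehyde oxygen, and O6-C8 joins the negatively charged oxygen of the nitrone to the aldehyde carbon. Both double bonds are gone on the product side: C9-N1 drops to a single bond, and O7-C8 drops to a single bond. The formal charges on N1 and O6 are gone as well, and the product carries none. O7 now stands between C8 and C9. Both of these carbons are stereocentres in the product, each drawn with a defined configuration. For both reaction energies the reactant side's energy is taken off the product side's: a difference between the separate, relaxed molecules of the two sides; the class is one in which two molecules become one; everything here is at B3LYP-D3(BJ)/def2-SVP in the gas phase, the geometries and harmonic frequencies too; each species counts as an ideal gas at 1 atm, 298.15 K. This step's reaction energy is -18.7 kcal/mol in electronic energy and -0.1 kcal/mol in free energy: a correction of +18.6 kcal/mol. The entropy term alone comes to +15.6 kcal/mol: the product is one molecule where two moved and turned freely, and that motion is now vibration; the rest of the correction, +3.0 kcal/mol, is zero-point energy and thermal enthalpy. Class aside, over 22,021 computed steps in which two molecules become one, none larger than 28 non-hydrogen atoms, the median correction is +18.1 kcal/mol, four in five from +16.1 kcal/mol to +19.7 kcal/mol; so a step of no known class is estimated by its electronic reaction energy plus 18.1 kcal/mol, with 2.0 kcal/mol as the margin. The margin is too narrow for some kinds of joining, though, whose correction is only about 15 kcal/mol. The 36 steps counted for this class have their median correction at +18.1 kcal/mol, and four in five of the corrections lie between +17.3 kcal/mol and +18.7 kcal/mol; this step's own correction lies inside that range. The class's rule gives a further step's reaction energy in free energy as its electronic reaction energy plus 18.1 kcal/mol, give or take 0.8 kcal/mol, that range's farthest reach from its median; what the margin covers is the correction's spread, not the error of a reaction energy. Worked on this step, the rule by the count of molecules gives -0.6 kcal/mol; computed: -0.1 kcal/mol; 0.5 kcal/mol apart, inside the count's margin of 2.0 kcal/mol. With the class's median instead, -18.7 kcal/mol plus 18.1 kcal/mol makes -0.6 kcal/mol, 0.5 kcal/mol away from the computed -0.1 kcal/mol, inside the class's margin of 0.8 kcal/mol; the two estimates are equally close.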